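`CO[C:3](=[CH2:7])[O:9][CH2:2]/[CH:5]=[CH:6]/C1OCCO1>>CO[C:3]([CH2:7][C@@H:6](C1OCCO1)[CH:5]=[CH2:2])=[O:9]`

`CO[C:3](=[CH2:7])[O:9][CH2:2]/[CH:5]=[CH:6]/C(C)=O>>CO[C:3]([CH2:7][C@@H:6](C(C)=O)[CH:5]=[CH2:2])=[O:9]`

The two reactions shown share their class: either one, taken from left to right as drawn, is a Claisen-type [3,3]-sigmatropic rearrangement of an allyl vinyl or allyl aryl ether, sulfide or amine.

The single change between the two structures is the group on C6: the 1,3-dioxolan-2-yl member bears a 1,3-dioxolan-2-yl ring there, the acetyl member an acetyl group. The left-hand side of each reaction is one molecule. In it, C3 carries a methoxy group, is double-bonded to the methylene carbon C7 and is joined through O9 to C2; C2 is bonded to C5, and C5 is double-bonded to C6. The right-hand side is also one molecule, a methyl ester with C3 as its carbonyl carbon and O9 as its carbonyl oxygen. The same bonds change in both reactions. A new bond C7-C6 forms and O9-C2 breaks. C3-O9 rises to a double bond, and C2-C5 rises to a double bond. C7-C3 drops to a single bond, and C5-C6 drops to a single bond. The varied group is bonded directly to C6 on both sides, on an atom whose bonds change: on the left-hand side C6 is one end of the double bond to C5, and on the right-hand side it carries the new bond to C7 and is a stereocentre as drawn.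

Two reaction energies within 1.0 kcal/mol of each other are too close to call; otherwise the more negative one is named as the lower; what is compared throughout is the electronic reaction energy at B3LYP-D3(BJ)/def2-SVP; either member's reaction energy is a difference between the reactant and the product, each at its lowest located minimum: right-hand side less left-hand side; the same structures, those optimised in the gas phase, are used in both media.

The 1,3-dioxolan-2-yl member has a reaction energy of -38.0 kcal/mol in the gas phase, the acetyl member one of -33.3 kcal/mol: a difference of 4.7 kcal/mol, and the 1,3-dioxolan-2-yl member lies lower.

For the reaction energy in a conductor-like polarizable continuum model of toluene the calculation returns -37.8 kcal/mol for the 1,3-dioxolan-2-yl member and -33.1 kcal/mol for the acetyl member; the two differ by 4.7 kcal/mol, with the 1,3-dioxolan-2-yl member the lower.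

The acetyl member's reaction energy less the 1,3-dioxolan-2-yl member's equals the energy of an exchange on paper, in which the acetyl member's reaction runs forwards and the 1,3-dioxolan-2-yl member's backwards.

As the medium changes, the 1,3-dioxolan-2-yl member's reaction energy shifts by +0.2 kcal/mol, the acetyl member's by +0.2 kcal/mol: the difference stays at +4.7 kcal/mol, the same to the tenth.

For this class the count runs over 1,477 pairs, which draw on 1,515 reactions: a pair's difference changes by a median of 0.3 kcal/mol, against 0.6 kcal/mol for a reaction energy alone, both as sizes; in eight pairs out of ten the change is 0.6 kcal/mol or less; of 1,083 pairs with a lower member in the gas phase, that member is still the lower in the conductor-like model of toluene in 1,015, the other one in none, and the call is too close in 68; this pair was itself counted.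

If a further pair from the class is to be judged, the difference in the gas phase serves as the estimate in the conductor-like model of toluene, to within 0.6 kcal/mol eight times out of ten; the ranking is kept in 1,015 of 1,083 ranked pairs; one reaction energy alone shifts by 0.6 kcal/mol in the median, at least double the 0.3 kcal/mol of a difference; the accuracy of the continuum model is not what these counts test.

The rule holds exactly here: the difference is the same to the tenth at both settings; and the 1,3-dioxolan-2-yl member keeps the lower reaction energy from the gas phase to the conductor-like model of toluene.

How often such an estimate holds was counted on some computed cases of the class; for further cases it may hold less often.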